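How far does a group that stands one carbon away from a reacting atom reach into a barrier? The test case joins `[CH2-]/[N+](C)=C\C(C)=O` to `C#CCC(F)(F)F`, drawn with its labels as `C/[N+:3]([CH2-:5])=[CH:8]/[C:4](C)=O.FC(F)(F)C[C:7]#[CH:1]>>C[N:3]1[CH2:5][CH:1]=[C:7](CC(F)(F)F)[C@@H:8]1[C:4](C)=O`. That is the trifluoromethyl member. The fluoro member takes `C#CCF` as the second molecule, and the first molecule stays as it was.

Reading the drawing, two bonds form, C8-C7 and C5-C1, C7-C1 drops to a double bond, and N3-C8 drops to a single bond. The product holds a five-membered ring with one nitrogen in it. C7 carries a methylene carbon, and the change sits on that carbon: a trifluoromethyl group in one member, a fluorine atom in the other. The change touches neither C7 nor C1, and it lies further off than any atom that gains a bond.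

Three things have to be known. Does the barrier respond at all? Do the forming bonds respond? Does the end of the step respond?

The convention comes before any energy: energies are given in electronic energy at ωB97M-V/def2-TZVP//B3LYP-D3(BJ)/def2-SVP in the gas phase and a barrier is counted from the separated molecules, unless something else is named. Now the barrier. From the trifluoromethyl member to the fluoro member the barrier in electronic energy above the separated molecules at ωB97M-V/def2-TZVP//B3LYP-D3(BJ)/def2-SVP in the gas phase goes down by 2.2 kcal/mol, from 5.1 kcal/mol to 2.9 kcal/mol.

A gap in energy says nothing yet about structure, so the saddle points need a look. The changed group hangs on the carbon attached to C7. The bond to ask about next is C8-C7. In the optimised structures, C8-C7 at the transition state of the fluoro member, 2.55 Å, is shorter than that bond at the transition state of the trifluoromethyl member, 2.60 Å.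

And C5-C1, at the other end of the triple bond, set against C8-C7 inside each member? C5-C1 at the transition state of the trifluoromethyl member, 2.29 Å, is shorter than C8-C7, 2.60 Å, and C5-C1 at the transition state of the fluoro member, 2.32 Å, is shorter than C8-C7, 2.55 Å.

Lengths alone leave the electrons unexamined, and the charges on the four carbons that gain a bond still need checking. The bond orders are of Wiberg's kind, in the IAO basis and the charges are IAO charges, at B3LYP-D3(BJ)/def2-SVP. For these atoms, the two members are about the same in the charge on C8, the charge on C5, the charge on C7 and the charge on C1, all at the transition state.

Where on the path do the saddle points stand? The transition state is early in both members.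

Where does the step end? The reaction energy in electronic energy between the separate, relaxed molecules of the two sides at ωB97M-V/def2-TZVP//B3LYP-D3(BJ)/def2-SVP in the gas phase for the trifluoromethyl member, -73.6 kcal/mol, and that for the fluoro member, -73.6 kcal/mol, are about the same.

A sceptic also asks what the method behind the geometries gives for the same two barriers. The barrier in electronic energy above the separated molecules at B3LYP-D3(BJ)/def2-SVP in the gas phase for the trifluoromethyl member, 0.3 kcal/mol, is higher than that for the fluoro member, -1.7 kcal/mol.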